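Student: When someone quotes the barrier of this cycloaddition, which number do they mean?

Tutor: Let us look at the molecules before any number. The ring compound `CO[C:9]1=[CH:5]C[CH:3]=[CH:8]1` is a five-membered ring with two double bonds, and its methoxy group sits on C9, next to C5. The aldehyde `C[CH:2]=[O:1]` carries a methyl group on C2. In the product `CO[C:9]1=[CH:8][C@H:3]2C[C@@H:5]1[O:1][C@@H:2]2C` two bonds are new. C3-C2 forms and C5-O1 forms, while C8-C9 rises to a double bond and C5-C9, C3-C8 and C2-O1 drop to single bonds. At the saddle point the reacting atoms form a ring of six, in the exo shape.

The forecaster reasoned that a plain aldehyde is a weak partner, so the climb should be demanding. It thought that the methoxy group would help. It also argued that joining oxygen to the end beside the methoxy-bearing carbon would be the less matched orientation, which should push the climb up. For the reaction energy the forecaster expected a gain from the two new single bonds. It reasoned that giving up the strong carbonyl double bond and closing a bridged skeleton would reduce that gain.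

Now a convention is needed: the level is ωB97M-V/def2-TZVP//B3LYP-D3(BJ)/def2-SVP in the gas phase and the energies are given in electronic energy, unless something else is named; a barrier is counted from the separated molecules. With that fixed, the saddle point has a barrier in electronic energy above the separated molecules at ωB97M-V/def2-TZVP//B3LYP-D3(BJ)/def2-SVP in the gas phase that comes to 26.1 kcal/mol. On the height of the climb, the blind forecast of 26.0 kcal/mol for the barrier in electronic energy above the separated molecules at ωB97M-V/def2-TZVP//B3LYP-D3(BJ)/def2-SVP in the gas phase came out 0.1 kcal/mol too low, which counts as a hit. The blind forecast of -12.0 kcal/mol for the reaction energy in electronic energy between the separate, relaxed molecules of the two sides at ωB97M-V/def2-TZVP//B3LYP-D3(BJ)/def2-SVP in the gas phase came out 1.0 kcal/mol too low, which counts as a hit.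

Next we change the kind of energy and leave the saddle point alone. As the opening correction, going from electronic energy to electronic energy with zero-point energy at B3LYP-D3(BJ)/def2-SVP in the gas phase raises the barrier, counted from the separated molecules, by 2.5 kcal/mol. The enthalpy of activation is the difference in heat content between the saddle point and the starting molecules, thermal terms included. In the calculation, going from electronic energy to enthalpy at B3LYP-D3(BJ)/def2-SVP in the gas phase raises the barrier, counted from the separated molecules, by 1.5 kcal/mol. The free energy is a different quantity again, and the same saddle point shows a barrier in free energy (harmonic, 1 atm) above the separated molecules at ωB97M-V/def2-TZVP//B3LYP-D3(BJ)/def2-SVP in the gas phase that comes to 41.4 kcal/mol. Treating the low modes differently yields a barrier in free energy (low modes after Grimme, 1 atm) above the separated molecules at ωB97M-V/def2-TZVP//B3LYP-D3(BJ)/def2-SVP in the gas phase that comes to 41.7 kcal/mol. Changing the standard state as well leaves a barrier in free energy (low modes after Grimme, 1 M) above the separated molecules at ωB97M-V/def2-TZVP//B3LYP-D3(BJ)/def2-SVP in the gas phase that comes to 39.8 kcal/mol.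

Finally the level of theory can be varied: with the saddle point and the minima on both sides kept as optimised at B3LYP-D3(BJ)/def2-SVP, the barrier in electronic energy above the separated molecules in the gas phase comes to 21.8 kcal/mol at B3LYP-D3(BJ)/def2-SVP, 25.5 kcal/mol at M06-2X/6-311+G(d,p), 23.0 kcal/mol at M06-2X/6-31G(d), 27.8 kcal/mol at ωB97X-D/def2-TZVP and 26.1 kcal/mol at ωB97M-V/def2-TZVP.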